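`C[C:6](=O)[N:7]([NH2:4])[CH:5](C)[NH2:12]>>[H]/[N:4]=[N+:7](\[C:6](C)=O)[CH-:5]C.[NH3:12]` is the first reaction, and `C[n:11]1[n:13][cH:1][o:3][c:15]1=O>>C[N-:11][N+:13]#[CH:1].O=[C:15]=[O:3]` is the second. Which of the two has the higher barrier, the open-chain acetyl hydrazine that throws out ammonia or the ring of five that throws out carbon dioxide, and is the gap between them the same in electronic energy and in free energy?

I start with the first reaction and its starting material, `C[C:6](=O)[N:7]([NH2:4])[CH:5](C)[NH2:12]`. It is an open chain built around one nitrogen, N7, which carries three groups. One is an acetyl group, attached through its carbonyl carbon C6. One is an amino group, N4, and H4 is one of the two hydrogens on it. The third is C5, a carbon that bears a methyl group, a hydrogen and a further amino group, N12. N7 is at once an amide nitrogen, a hydrazine nitrogen and one of the two nitrogens on C5.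

Three bonds are made or cut here. N4-H4 breaks, N12-H4 forms, and C5-N12 breaks. In plain words, H4 leaves the hydrazine amino group and lands on the amino group at C5. That nitrogen, now with three hydrogens, departs as ammonia, `[NH3:12]`. What stays is `[H]/[N:4]=[N+:7](\[C:6](C)=O)[CH-:5]C`. In it N7-N4 rises to a double bond, N7 is drawn with a formal positive charge, and C5, which has given up its amino group, is drawn with a formal negative charge. The acetyl group is still on N7 and the methyl group is still on C5. At the saddle point five of the six named atoms form a ring, and a bond that changes only in its computed order lies outside it. H4, N4, N7, C5 and N12 are the atoms of that ring, and C6 is the sixth named atom.

Now the second reaction and its starting material, `C[n:11]1[n:13][cH:1][o:3][c:15]1=O`. This molecule is a ring of five atoms as drawn. Going round, there is N11 with a methyl group on it, then N13, then C1 with its one hydrogen, then the ring oxygen O3, then C15, which bears a carbonyl oxygen outside the ring and closes back to N11. C15 has an oxygen on one side and a nitrogen on the other, the makings of a cyclic carbamate.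

Two bonds are cut and none is made. N11-C15 breaks and C1-O3 breaks. That frees C15 with both of its oxygens. O3-C15 rises to a double bond, and the fragment is carbon dioxide, `O=[C:15]=[O:3]`. The other three ring atoms stay joined in a chain, `C[N-:11][N+:13]#[CH:1]`. N11 keeps its methyl group and is drawn with a formal negative charge, N13 in the middle is drawn with a formal positive charge, and N13 and C1 are drawn with a triple bond between them. C1 keeps its hydrogen throughout. At the saddle point the reacting atoms form a ring of five atoms, and they are the ring atoms of the starting material itself.

Side by side, the drawings have several things in common. Each starting material is a neutral molecule with a carbonyl group on a nitrogen that is itself bonded to another nitrogen. Each gives a small neutral molecule and a chain of three atoms with a formal positive charge on the middle nitrogen and a formal negative charge at one end. There are differences too. One starting material is a chain and the other a ring. One carbonyl group stays in the charged product and the other departs in the small molecule. The negative end is a carbon in one product and a nitrogen in the other. Read off the drawings, in the first reaction a hydrogen is among the atoms whose bonds form or break, in the second reaction none is; both start from one molecule and end as more than one.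

All barriers here stand at ωB97M-V/def2-TZVP on geometries from B3LYP-D3(BJ)/def2-SVP in the gas phase; each barrier is counted from the minimum at the reactant end of the path. Zero-point and thermal terms come from a frequency calculation at B3LYP-D3(BJ)/def2-SVP, at 298.15 K. For the first reaction, in kcal/mol: 64.3 in electronic energy, 60.8 with zero-point energy, 60.5 as an enthalpy, 61.4 as a free energy (harmonic, 1 atm), 61.3 as a free energy (low modes after Grimme, 1 M). The second reaction's barrier in kcal/mol: electronic energy 65.7; with zero-point energy 61.7; enthalpy 62.4; free energy (harmonic, 1 atm) 61.0; free energy (low modes after Grimme, 1 M) 61.0. A move of the standard state from 1 atm to 1 M changes neither free-energy barrier: one species goes in and one saddle point comes out in each reaction. The low modes' treatment after Grimme moves the first reaction's barrier by -0.1 and the second's by 0.0 kcal/mol in the last step, apart from the standard state.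

Between the chain that gives ammonia and the ring that gives carbon dioxide, the second reaction's barrier is the higher by 1.4 kcal/mol in electronic energy; in free energy (low modes after Grimme, 1 M) no more than 1.0 kcal/mol lies between the two. For the hop of H4 from N4 to N12, -3.5 kcal/mol is the first reaction's zero-point step; the 276 reactions from one molecule, where a hydrogen goes from nitrogen to nitrogen, have a median of -3.5, with the first tenth at -4.4 and the last at -2.5 kcal/mol: it lies between the two tenths. Turning to the ring of N11, N13, C1, O3 and C15 that comes apart, among the 206 reactions from one molecule with no hydrogen among the atoms whose bonds form or break, whose changing bonds close a ring of five, the zero-point step has a median of -2.5 and its first and last tenth at -4.4 and -0.4 kcal/mol: the second reaction's, -4.0 kcal/mol, lies between these two tenths. With the ammonia-forming chain set beside the ring that gives carbon dioxide, zero-point energy shifts the first reaction's barrier by -3.5 and the second's by -4.0 kcal/mol: the two steps are about the same. Counted off the drawings, the open-chain starting material has eleven bonds to hydrogen and the ring compound four; above 2,500 cm-1 the first reaction has eleven modes in the reactant and ten at the saddle point, the second four and four; in both the first count equals the number of bonds to hydrogen atoms; in the first reaction one bond to hydrogen breaks, N4-H4, and one such mode is missing at the saddle point; in the second reaction none breaks and none is missing. Where N4-H4 breaks and H4 goes over to N12, the first reaction's zero-point step has -4.6 from the modes above 2,500 cm-1 and +1.1 kcal/mol from all other modes together, the second's 0.0 and -4.0 kcal/mol: the part of the modes above 2,500 cm-1 is the lower in the first reaction, by 4.6 kcal/mol. In the ring compound the three methyl hydrogens and the hydrogen on C1 stay where they are drawn: in the second reaction no such mode is missing, and all other modes together take 4.0 kcal/mol. For our pair, the hydrogen transfer that sets ammonia free and the ring cleavage that sets carbon dioxide free, this pair's two zero-point steps are about the same; in 78 of 100 pairs of this kind the zero-point step is the lower where a hydrogen is among the atoms whose bonds form or break.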